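Notes to self on this one. Start with the reactant as drawn, `C[CH2:6][C@H:7](CC=O)[N+:3](C)(C)[O-:2]`: C7 carries the positively charged N3, which bears two methyl groups and the negatively charged O2. C7 also carries a methylene leading to an aldehyde group, and next door C6 is the methylene of an ethyl group, with H6 on it. The whole step as drawn is `C[CH2:6][C@H:7](CC=O)[N+:3](C)(C)[O-:2]>>C/[CH:6]=[CH:7]/CC=O.C[N:3](C)[OH:2]`. H6-O2 forms, H6-C6 breaks and C7-N3 breaks, while C6-C7 gains double-bond character.

As drawn, from left to right, this step is a Cope elimination.

From the structures one would expect O2 to reach back for H6 with C7-N3 breaking in the same motion. The forecaster reasoned that relief of the charge separation would make O2 a good internal base. It expected the cost to lie in bending O2 toward H6, stretching H6-C6 and starting to cleave C7-N3. It assumed that the gas phase would give the charged reactant no extra stabilisation over the transition state. For the overall balance, the forecaster reasoned that the new oxygen-hydrogen bond, the carbon-carbon pi bond and the collapse of charge separation would outweigh the lost carbon-nitrogen and carbon-hydrogen bonds. It expected the step to run downhill in electronic energy.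

What follows is electronic energy at ωB97M-V/def2-TZVP on geometries from B3LYP-D3(BJ)/def2-SVP in the gas phase, with each barrier counted from the reactant at its lowest located minimum, wherever nothing else is named.

The calculation finds a barrier of 29.4 kcal/mol at ωB97M-V/def2-TZVP//B3LYP-D3(BJ)/def2-SVP in the gas phase, in electronic energy, above the reactant at its lowest located minimum. On the height of the climb, the blind forecast of 26.0 kcal/mol for the barrier in electronic energy above the reactant at its lowest located minimum at ωB97M-V/def2-TZVP//B3LYP-D3(BJ)/def2-SVP in the gas phase lies 3.4 kcal/mol under the calculated value.

Now the other kinds of energy. Zero-point energy is the energy that vibrations retain in their lowest quantum state. With that term in the count, the saddle point stands at a barrier of 24.4 kcal/mol at ωB97M-V/def2-TZVP//B3LYP-D3(BJ)/def2-SVP in the gas phase, in electronic energy with zero-point energy, above the reactant at its lowest located minimum. Next comes a barrier of 24.9 kcal/mol at ωB97M-V/def2-TZVP//B3LYP-D3(BJ)/def2-SVP in the gas phase, in enthalpy, above the reactant at its lowest located minimum. The free energy stage brings a barrier of 23.0 kcal/mol at ωB97M-V/def2-TZVP//B3LYP-D3(BJ)/def2-SVP in the gas phase, in free energy (harmonic, 1 atm), above the reactant at its lowest located minimum. The low-mode treatment gives a barrier of 23.4 kcal/mol at ωB97M-V/def2-TZVP//B3LYP-D3(BJ)/def2-SVP in the gas phase, in free energy (low modes after Grimme, 1 atm), above the reactant at its lowest located minimum. The standard state is the last thing to vary, and there the calculation has a barrier of 23.0 kcal/mol at ωB97M-V/def2-TZVP//B3LYP-D3(BJ)/def2-SVP in the gas phase, in free energy (harmonic, 1 M), above the reactant at its lowest located minimum.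

Now keep the structures and swap the method. With the saddle point and the minima on both sides kept as optimised at B3LYP-D3(BJ)/def2-SVP, the barrier in electronic energy above the reactant at its lowest located minimum in the gas phase comes to 20.6 kcal/mol at B3LYP-D3(BJ)/def2-SVP, 21.9 kcal/mol at B3LYP/6-31G(d), 21.9 kcal/mol at B3LYP-D3(BJ)/def2-TZVP, 29.6 kcal/mol at M06-2X/def2-TZVP and 29.4 kcal/mol at ωB97M-V/def2-TZVP. Taken singly, set against B3LYP-D3(BJ)/def2-SVP, M06-2X/def2-TZVP//B3LYP-D3(BJ)/def2-SVP raises the barrier, counted from the reactant at its lowest located minimum, by 9.0 kcal/mol; both barriers are in electronic energy in the gas phase.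

Continuum solvent comes in last. At B3LYP-D3(BJ)/def2-SVP, in electronic energy, the SMD (solvation model based on density) continuum model of acetonitrile in place of the gas phase raises the barrier, counted from the reactant at its lowest located minimum, by 4.6 kcal/mol. For the other medium, at B3LYP-D3(BJ)/def2-SVP, in electronic energy, the SMD (solvation model based on density) continuum model of toluene in place of the gas phase raises the barrier, counted from the reactant at its lowest located minimum, by 1.8 kcal/mol.

Last, where the step leads. The step has a reaction energy of -3.7 kcal/mol at ωB97M-V/def2-TZVP//B3LYP-D3(BJ)/def2-SVP in the gas phase, in electronic energy, between the minima at the two ends of the path. The calculation also gives a reaction energy of 6.0 kcal/mol at ωB97M-V/def2-TZVP//B3LYP-D3(BJ)/def2-SVP in the gas phase, in electronic energy, between the separate, relaxed molecules of the two sides. The blind forecast of -7.0 kcal/mol for the reaction energy in electronic energy between the separate, relaxed molecules of the two sides at ωB97M-V/def2-TZVP//B3LYP-D3(BJ)/def2-SVP in the gas phase lies 13.0 kcal/mol under the calculated value.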